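A: Look at the groups around the reacting atoms in `Fc1ccc(/[CH:3]=[CH:2]\[O:9][CH2:1][C:8]#[CH:4])cc1>>Fc1ccc([C@H:3]([CH:4]=[C:8]=[CH2:1])[CH:2]=[O:9])cc1`. A fluorophenyl ring sits on C3, and C3 is double-bonded to C2. C2 carries O9, O9 is joined to the methylene carbon C1, and C1 stands next to the alkyne carbons C8 and C4. C4 is the alkyne end, with one hydrogen.

B: And on the other side of the arrow?

A: C3 carries the ring, the allene and the aldehyde carbon C2. C2 bears O9 as the aldehyde oxygen, and C4, C8 and C1 make up the allene.

B: Which bonds must change?

A: C3-C4 forms and O9-C1 breaks. C2-O9 rises to a double bond, C3-C2 drops to a single bond, C1-C8 rises to a double bond, and C4-C8 drops from a triple to a double bond. In the transition state the reacting atoms form a ring of six atoms.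

A: The step drawn here, read from left to right, is a propargyl Claisen-type [3,3]-sigmatropic rearrangement to an allene.

B: What would one expect from the structures alone?

A: The forecaster expected one concerted transition state and no intermediate. It reasoned that the oxygen lone pair would stretch O9-C1 while C3-C4 was still long. The forecaster thought an alkyne a stiffer partner than an alkene, so formation of C3-C4 should trail the loss of O9-C1. The transition state should lie near the midpoint of the path. The forecaster reasoned that the alkyne and the lost conjugation of the ring at C3 would put the barrier a little above the all-alkene value.

B: Now the calculation. On what scale do we read it?

A: Barriers are counted from the minimum at the reactant end of the path; unless something else is named they are given in electronic energy, in the gas phase, at B3LYP-D3(BJ)/def2-SVP. By bond order is meant the Wiberg bond order in the IAO basis, by charge the IAO charge.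

B: Where does the transition state lie?

A: The transition state lies at 37% of the stretch of the path in which the bonds change. The bonds to watch there are C3-C4 and O9-C1: at 37% of the stretch of the path in which the bonds change the electronic energy at B3LYP-D3(BJ)/def2-SVP in the gas phase is 27.6 kcal/mol above the minimum at the reactant end of the path, with C3-C4 at 2.37 Å (bond order 0.25), O9-C1 at 1.92 Å (0.43). The blind forecast that the transition state would be central does not hold: judged by how far the bond changes have come, the transition state is early.

B: How high does the climb go?

A: The calculation gives a barrier of 33.4 kcal/mol in electronic energy above the minimum at the reactant end of the path at ωB97M-V/def2-TZVP//B3LYP-D3(BJ)/def2-SVP in the gas phase. Beside it stands a barrier of 27.6 kcal/mol in electronic energy above the minimum at the reactant end of the path at B3LYP-D3(BJ)/def2-SVP in the gas phase. The blind forecast of 29.0 kcal/mol for the barrier in electronic energy above the minimum at the reactant end of the path at B3LYP-D3(BJ)/def2-SVP in the gas phase lies 1.4 kcal/mol over the calculated value and counts as a hit.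

B: Do the two bonds change together or one after the other?

A: The blind forecast that O9-C1 would change before C3-C4 along the path holds: along the path O9-C1 changes before C3-C4. O9-C1 is half changed at 35% of the stretch of the path in which the bonds change, and C3-C4 is half changed at 57% of that stretch.

B: How many stages does the path have?

A: The blind forecast that the path would run in one stage holds: the path has a single stage.

B: What do C3-C4 and O9-C1 look like further on?

A: At 96% of the stretch of the path in which the bonds change the electronic energy at B3LYP-D3(BJ)/def2-SVP in the gas phase is 2.7 kcal/mol below the minimum at the reactant end of the path, with C3-C4 at 1.62 Å (bond order 0.88), O9-C1 at 2.45 Å (0.03). At 96% of that stretch the path is not yet at its end: the energy there lies 16.0 kcal/mol above the minimum at the product end of the path. The calculation finds a reaction energy of -18.7 kcal/mol in electronic energy between the minima at the two ends of the path at B3LYP-D3(BJ)/def2-SVP in the gas phase.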